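In `CC1(c2c(F)c(F)c(F)c(F)c2F)C[C:1](=[O+:9][O-:7])C1>>CC1(c2c(F)c(F)c(F)c(F)c2F)C[C:1]2(C1)[O:9][O:7]2`, C1-O7 has to be made, and C1-O9, drawn double on the reactant side, is single on the product side. The step drawn here, read from left to right, is a closure of a carbonyl oxide to a dioxirane. The reactant is a neutral molecule built on a cyclobutane, a four-membered ring of carbon atoms. One ring carbon bears a methyl group and a pentafluorophenyl group, and the ring carbon across from it is C1, the carbon of the carbonyl oxide. O9 is the central atom of that unit, bonded to C1 and to O7, and it carries the formal positive charge. O7 is the terminal oxygen, with one bond, to O9, and it carries the formal negative charge. The product is a neutral spiro compound of two rings. Beside the cyclobutane it holds a three-membered ring of one carbon and two oxygen atoms, and one carbon atom is common to both rings. That spiro atom is C1, which has four single bonds on this side. Neither O9 nor O7 bears a formal charge in the product, where each has two single bonds. No pair of atoms bonded on the reactant side stands apart on the product side, and the drawing shows no bond broken outright. A single level serves throughout, B3LYP-D3(BJ)/def2-SVP in the gas phase, for geometries and harmonic frequencies too; both reaction energies are differences between the reactant and the product, each at its lowest located minimum, product side less reactant side; the class is one in which one molecule becomes another; free energies are for ideal gases at 298.15 K, each species at 1 atm; the entropy term of a correction is minus that temperature times the change of entropy, so a loss of entropy gives it a plus sign. A correction of +1.1 kcal/mol leads from this step's reaction energy of -22.6 kcal/mol in electronic energy to -21.5 kcal/mol in free energy. +0.7 kcal/mol is the entropy term by itself: with the count of molecules unchanged, translation carries over and rotation nearly so; beside the entropy term stands +0.4 kcal/mol of zero-point energy and thermal enthalpy. Taking every class together, over 17,607 computed steps in which one molecule becomes another, none larger than 26 non-hydrogen atoms, the corrections have their median at +0.1 kcal/mol; -1.6 kcal/mol to +3.1 kcal/mol holds four in five; for any such step of a class not counted here the rule by the count of molecules lets the electronic reaction energy stand as the estimate; margin 3.0 kcal/mol. Counting this class alone, 32 steps give a median correction of +1.1 kcal/mol, four in five between +0.3 kcal/mol and +1.6 kcal/mol; this step's own correction lies inside that range. On a further step of the class the estimate of the reaction energy in free energy is its electronic reaction energy plus 1.1 kcal/mol, with a margin of 0.8 kcal/mol, that range's farthest reach from its median, which covers at least four in five of the counted steps; neither margin says how accurate a reaction energy is at this level: each measures the spread of the correction; a class whose margin is over half of its median (0.8 kcal/mol on 1.1 kcal/mol) settles the correction's sign in four cases of five and leaves its size between +0.3 kcal/mol and +1.6 kcal/mol: the sign carries over, the amount does not. Here the rule by the count of molecules leaves -22.6 kcal/mol as it stands, and the calculation gives -21.5 kcal/mol: a gap of 1.1 kcal/mol, inside that rule's margin of 3.0 kcal/mol. With the class's median, -22.6 kcal/mol plus 1.1 kcal/mol, the estimate for this step, -21.5 kcal/mol, meets the computed value to the tenth; on this step the class's rule is the closer of the two.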